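The first partner, `C=C[C:1]#[N+:7][O-:8]`, is a nitrile oxide. Its carbon C1 bears a vinyl group and is joined by a triple bond to N7, which carries a formal positive charge; N7 in turn holds O8, which carries the formal negative charge. The second partner, `O=C1CCC[CH:2]=[C:9]1F`, is a six-membered ring ketone with a double bond between C2 and C9. C9 sits next to the carbonyl carbon and bears a fluorine atom, whereas C2 bears one hydrogen and is joined to a methylene group of the ring. In the product `C=C[C:1]1=[N:7][O:8][C@@:9]2(F)C(=O)CCC[C@@H:2]12` two bonds link the partners: C1-C2 forms and O8-C9 forms. The triple bond C1-N7 drops to a double bond, and C2-C9 drops to a single bond. The atoms C1, N7, O8, C9 and C2 then make up a new five-membered ring, fused to the six-membered ring along the bond between C2 and C9, with the fluorine atom and the hydrogen at the two shared carbons.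

The drawn structures leave several things open. Do the two new bonds close together, or one after the other? Where on the path does the energy reach its top, and how high is that top? To follow the bonds a measure is needed: bond orders are Wiberg bond orders in the IAO basis and charges are IAO charges. For the energies a convention is needed as well: the level is B3LYP-D3(BJ)/def2-SVP in the gas phase and the energies are given in electronic energy, unless something else is named; a barrier is counted from the complex of the two partners.

The place to look near the top of the energy profile is the pair of gaps that must close, carbon to carbon on one side and oxygen to carbon on the other. In the calculation, 26% into the stretch of the path in which the bonds change, the electronic energy at B3LYP-D3(BJ)/def2-SVP in the gas phase stands at 20.1 kcal/mol above the complex of the two partners; C1-C2 is 2.16 Å long (bond order 0.31), O8-C9 is 2.42 Å long (0.15). Where does the saddle point itself lie? According to the computed path, the transition state lies at 27% of the stretch of the path in which the bonds change. The climb to it comes out as a 20.0 kcal/mol barrier in electronic energy above the complex of the two partners at B3LYP-D3(BJ)/def2-SVP in the gas phase. A single-point energy on the same geometries yields a 22.4 kcal/mol barrier in electronic energy above the complex of the two partners at ωB97M-V/def2-TZVP//B3LYP-D3(BJ)/def2-SVP in the gas phase.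

Beyond the saddle point the same two contacts remain the thing to watch, now with the question of how each stands once the energy has passed its top. At a point further toward the product, 49% into the stretch of the path in which the bonds change, the electronic energy at B3LYP-D3(BJ)/def2-SVP in the gas phase stands at 12.1 kcal/mol above the complex of the two partners; C1-C2 is 1.83 Å long (bond order 0.70), O8-C9 is 2.23 Å long (0.35). The lengths and bond orders at the two points can be set side by side, one contact at a time. What remains is the question of sequence for the two new bonds, and here the calculation is plain: along the path C1-C2 changes before O8-C9.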